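`C[C@@](Cc1ccc(O)c(O)c1)(C(=O)O)[C:2](C)Cc1ccc(O)c(O)c1.N#C[CH:9]=[CH2:3]`

How close do C2 and C3 stand at the transition state of this step, and how high is the barrier there?

The reaction as drawn is `C[C@@](Cc1ccc(O)c(O)c1)(C(=O)O)[C:2](C)Cc1ccc(O)c(O)c1.N#C[CH:9]=[CH2:3]>>C[C@@](Cc1ccc(O)c(O)c1)(C(=O)O)[C@@:2](C)(Cc1ccc(O)c(O)c1)[CH2:3][CH:9]C#N`. The drawing shows an addition of a carbon radical to an alkene that carries an acceptor group.

The answer begins with the drawn structures. In the substrate, C2 is the carbon that bears the unpaired electron. It carries a methyl group and a methylene group leading to a dihydroxyphenyl ring, and its third neighbour is a quaternary carbon that holds a methyl group, a carboxylic acid group and a second such ring arm. In the acrylonitrile, C3 is the methylene end of the alkene and C9 is the carbon that bears the cyano group. One new bond forms, C2-C3, and no bond breaks as drawn. C3-C9 falls to a single bond, and in the product the unpaired electron stands on C9, beside the cyano group. Two questions are open: how long is C2-C3 in the transition structure, and what length does C3-C9 have there?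

The new bond has C2-C3 at 2.28 Å at the saddle and C2-C3 at 1.56 Å at the product end of the path. The alkene bond has C3-C9 measuring 1.33 Å at the reactant end, C3-C9 at 1.36 Å in the transition state and C3-C9 at 1.49 Å at the path's product end.

How high does the barrier lie, and where does the step end? For the energies, the scale is gas-phase electronic energy, from the two partners' complex. Both energies and geometries rest on a neural network potential named OrbMol v2. The computation shows a 7.9 kcal/mol barrier. The step closes with a reaction energy that comes to -20.7 kcal/mol between the minima at either end. A single conformer and arrangement of the partners was followed, and a lower one may exist. The potential was fitted to ωB97M-V with def2-TZVPD.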